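Start with what the forecaster could see, and what it could not. It had the two drawn molecules, the product, the bonds that change, the level and the medium. It had no energy, no length and no bond order. You have the same drawings. Read them with me: partner A is `[CH2:1]=[CH:9][C:7](=[CH2:5])F`, which bears C1, C5, C7 and C9, and partner B is `O=C1[CH:2]=[CH:3]C(=O)O1`, which bears C2 and C3. In the first molecule a fluorine stands on C7, and C7 is joined to C9 and to C5. The second molecule is a ring of five atoms with two carbonyl groups. What has to happen? C1-C2 forms and C5-C3 forms. A new ring closes in the product. In the drawings C9-C7 rises to a double bond, while C1-C9, C7-C5 and C2-C3 each drop to a single bond.

How did the reasoning go from there? The forecaster reasoned that the two carbonyl groups would put the empty frontier orbital of the ring molecule low in energy. It reasoned that the fluorine would pull electron density away through the bond and give some back through its lone pairs. The forecaster mistakenly thought that this giving back, which in fact favours C5 in the filled frontier orbital, would enlarge the orbital coefficient at C1. C1-C2 was therefore expected to be the shorter of the two new bonds at the saddle point, and C5-C3 was expected to be the longer. The forecaster judged that the difference would be small, since to the forecaster fluorine was a weak perturbation. It reasoned that a strongly exothermic addition should have an early transition state with both new bonds still long. For the barrier, the forecaster argued that the four-carbon molecule would first need to reach its reactive shape and that the fluorine would deactivate it slightly.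

Now to the calculation, and geometry comes ahead of energy. At the endo saddle point the reacting atoms form a ring of six atoms, and the path runs in one stage. How long is the bond at the end remote from fluorine? The optimised structure has C1-C2 measuring 2.29 Å at the transition state. The forecast of 2.22 Å for C1-C2 is 0.07 Å shorter than the calculated value and counts as a hit. And the bond at the methylene end next to C7? There you find C5-C3 measuring 2.22 Å. On this second distance, the forecast of 2.32 Å for C5-C3 is 0.10 Å longer than the calculated value and counts as a hit. The guess that C1-C2 would be the shorter of the two new bonds does not hold, however: C5-C3 is the shorter.

How far along are these two bonds? A word on definitions: charges are IAO charges and bond orders are Wiberg bond orders in the IAO basis, at B3LYP-D3(BJ)/def2-SVP. With that settled, C1-C2 stands at 31% of its change in bond order at the transition state, and C5-C3 stands at 35% of its change in bond order. Across the pair, on average the two forming bonds stand at 33% of their change in bond order. As for the place of the saddle point on the path, the blind forecast that the transition state would be early holds: the transition state is early.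

What remains is the height. The convention is this: barriers are counted from the separated molecules; unless something else is named they are given in electronic energy, in the gas phase, at ωB97M-V/def2-TZVP//B3LYP-D3(BJ)/def2-SVP. The product side lies at a reaction energy in electronic energy between the separate, relaxed molecules of the two sides at ωB97M-V/def2-TZVP//B3LYP-D3(BJ)/def2-SVP in the gas phase that comes to -46.2 kcal/mol. The climb to the saddle point comes out as a barrier of 15.1 kcal/mol in electronic energy above the separated molecules at ωB97M-V/def2-TZVP//B3LYP-D3(BJ)/def2-SVP in the gas phase. For the height itself, the blind forecast of 14.0 kcal/mol for the barrier in electronic energy above the separated molecules at ωB97M-V/def2-TZVP//B3LYP-D3(BJ)/def2-SVP in the gas phase lies 1.1 kcal/mol under the calculated value and counts as a hit.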